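`C/[CH:5]=[CH:3]/[CH2:2][SiH3:4]`

Note to self on this silyl shift: read the drawings before touching any energy. In all four members a silyl group sits on the methylene carbon C2, C2 is bonded to C3, C3 is double-bonded to C5, and C5 carries one hydrogen and the group that varies. Here is the methyl member as the worked drawing: `C/[CH:5]=[CH:3]/[CH2:2][SiH3:4]>>C[C@H:5]([CH:3]=[CH2:2])[SiH3:4]`. Silicon hops from one end of the stretch C2, C3, C5 to the other. Si4-C5 forms and Si4-C2 breaks; C2-C3 rises to a double bond and C3-C5 drops to a single bond. In each product C5 holds the silyl group, its hydrogen, its own group and the new vinyl unit, and C2 is a terminal methylene.

What changes from member to member sits on C5 alone, the atom that takes up the silicon, two bonds away from C2. The four reactants are `C/[CH:5]=[CH:3]/[CH2:2][SiH3:4]` with a methyl group on C5, `COC(=O)c1ccc(/[CH:5]=[CH:3]/[CH2:2][SiH3:4])cc1` with a 4-(methoxycarbonyl)phenyl group, `[SiH3:4][CH2:2]/[CH:3]=[CH:5]/c1ccccc1` with a phenyl group and `[SiH3:4][CH2:2]/[CH:3]=[CH:5]/Cl` with a chloro group. Sorted by the atom bonded to C5, there are two kinds: carbon in the methyl, 4-(methoxycarbonyl)phenyl and phenyl members, chlorine in the chloro member. Among the carbon ones, the 4-(methoxycarbonyl)phenyl and phenyl members both attach a benzene ring through a ring carbon, and the former carries an ester group at the para position of that ring. As drawn, the C3-C5 double bond is attached directly to the benzene ring in those two reactants, and in their products the ring hangs on a saturated C5. The chlorine likewise starts on a doubly bonded carbon and ends on a carbon that also holds silicon, as in `C=C[C@H]([SiH3])Cl`.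

Two things to pin down: how high the barrier is for each group on C5, and which other quantity changes along with it from member to member. Convention for every energy from here on: barriers are counted from the reactant at its lowest located minimum; unless something else is named they are given in electronic energy, in the gas phase, at ωB97M-V/def2-TZVP//B3LYP-D3(BJ)/def2-SVP.

How high is the climb with each group on C5? In rising order of the barrier in electronic energy above the reactant at its lowest located minimum at ωB97M-V/def2-TZVP//B3LYP-D3(BJ)/def2-SVP in the gas phase: the 4-(methoxycarbonyl)phenyl member, 46.7 kcal/mol, and the phenyl member, 47.3 kcal/mol, about the same; the methyl member, 48.8 kcal/mol; the chloro member, 49.9 kcal/mol. Across the series, the calculation gives a range of 3.2 kcal/mol between the lowest and the highest value of the barrier in electronic energy above the reactant at its lowest located minimum at ωB97M-V/def2-TZVP//B3LYP-D3(BJ)/def2-SVP in the gas phase in the series.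

Now the reaction energies. In rising order of the reaction energy in electronic energy between the separate, relaxed molecules of the two sides at ωB97M-V/def2-TZVP//B3LYP-D3(BJ)/def2-SVP in the gas phase: the chloro member, 2.4 kcal/mol, and the methyl member, 3.0 kcal/mol, about the same; the phenyl member, 4.4 kcal/mol, and the 4-(methoxycarbonyl)phenyl member, 4.5 kcal/mol, about the same. Does the reaction energy go along with the barrier here? Among the four members, in every pair that differs in both, the lower barrier in electronic energy above the reactant at its lowest located minimum at ωB97M-V/def2-TZVP//B3LYP-D3(BJ)/def2-SVP in the gas phase goes with the higher reaction energy between the separate, relaxed molecules of the two sides; in one further pair the barrier differs though the reaction energy does not.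

Next stop: the geometry at the saddle point, and the distance from Si4 to C5 in particular. The optimised structures have Si4-C5 at 2.30 Å at the transition state of the methyl member and Si4-C5 at 2.35 Å at the transition state of the 4-(methoxycarbonyl)phenyl member. The remaining two come in at Si4-C5 at 2.34 Å at the transition state of the phenyl member and Si4-C5 at 2.31 Å at the transition state of the chloro member. Does the Si4-C5 distance at the transition state go along with the barrier here? Among the four members, in every pair that differs in both, the lower barrier in electronic energy above the reactant at its lowest located minimum at ωB97M-V/def2-TZVP//B3LYP-D3(BJ)/def2-SVP in the gas phase goes with the longer Si4-C5 distance at the transition state; in two further pairs the barrier differs though that distance does not.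

Bond orders next: the bond orders are of Wiberg's kind, in the IAO basis, at B3LYP-D3(BJ)/def2-SVP. Which of the two bonds to Si4 has come further in each member? Si4-C5 has covered 28% of the way to its product bond order at the transition state of the methyl member, while Si4-C2 has covered 73% of the way to its product bond order. The ring with the ester group comes next: Si4-C5 has covered 25% of the way to its product bond order at the transition state of the 4-(methoxycarbonyl)phenyl member, while Si4-C2 has covered 80% of the way to its product bond order. For the plain benzene ring, Si4-C5 has covered 26% of the way to its product bond order at the transition state of the phenyl member, and Si4-C2 has covered 79% of the way to its product bond order. With chlorine on C5, Si4-C5 has covered 27% of the way to its product bond order at the transition state of the chloro member, and Si4-C2 has covered 75% of the way to its product bond order.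

How evenly do the two bonds change? The calculation finds a synchronicity of 0.56 at the transition state of the methyl member and a synchronicity of 0.48 at the transition state of the 4-(methoxycarbonyl)phenyl member. Beside these stand a synchronicity of 0.49 at the transition state of the phenyl member and a synchronicity of 0.54 at the transition state of the chloro member.

Last entry for these notes: where on the path does each saddle point lie? The transition state is central in all four members.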